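`C[C:8]#[N+:9][N-:6][C:1](C1CCC1)=[CH2:7]`

A methyl group on C8 and a cyclobutyl group on C1 are the substituents at the reacting atoms of `C[C:8]#[N+:9][N-:6][C:1](C1CCC1)=[CH2:7]>>C[C:8]1=[N:9][N:6]=[C:1](C2CCC2)[CH2:7]1`. The step drawn here, read from left to right, is a 1,5-electrocyclisation of an N-vinyl nitrile imine. The reactant is an open chain of five reacting atoms, C8, N9, N6, C1 and C7, with the cyclobutyl group as a branch on C1. C8 stands at one end of this chain: it carries the methyl group and is drawn with a triple bond to N9. N9 bears the formal positive charge and N6 the formal negative charge, and the two nitrogens are joined to each other by a single bond. Neither nitrogen carries a hydrogen or a substituent of its own in either structure. N6 is joined to C1 by a single bond. C1 is drawn with a double bond to C7, the methylene end of the chain, which bears two hydrogens. The two ends of the chain, C8 and C7, share no bond in the reactant. The four carbons of the cyclobutyl ring and the methyl carbon stand outside the bonds that change.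

One bond forms: C8-C7 joins the two ends of the chain. C1-C7 drops to a single bond, and N6-C1 rises to a double bond. C8-N9, a triple bond in the reactant, is drawn as a double bond in the product. N6-N9 is drawn as a single bond on both sides. The neutral product holds a new five-membered ring of C8, N9, N6, C1 and C7, in which C7 is a methylene carbon between C8 and C1, and both formal charges are gone.

B3LYP-D3(BJ)/def2-SVP, gas phase, for energies, geometries and harmonic frequencies alike; in this class one molecule passes through the saddle point, and both barriers count from the reactant at its lowest located minimum. Added here is the change in zero-point energy, the energy that a molecule's vibrations keep even at absolute zero. 17.6 kcal/mol in electronic energy, 16.8 kcal/mol with zero-point energy: a correction of -0.8 kcal/mol. Over 99 counted reactions of the class: a median of -0.7 kcal/mol, -0.8 kcal/mol to -0.5 kcal/mol for four in five. Among these reactions a correction of -0.7 kcal/mol brought the electronic barrier to the one with zero-point energy, within a margin of 0.2 kcal/mol, in at least four cases in five. For this reaction the median correction gives 16.9 kcal/mol, the computed barrier 16.8 kcal/mol: a gap of 0.1 kcal/mol, inside the margin.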